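`COC(=O)C[N+:6](=[CH2:4])[O-:2].CS(=O)(=O)[C:3](C)=[CH2:8]`

Begin with what sits on the reacting atoms. C4 is a methylene end bonded to N6, and N6 also carries O2 and a methylene arm that ends in the ester group. C3 bears a methyl group and the methylsulfonyl group, and C8, double-bonded to C3, is a bare methylene end. Partner A is `[CH2:4]=[N+:6]([O-:2])CC(=O)OC`, which bears O2, C4 and N6, and partner B is `[CH2:8]=[C:3](C)S(C)(=O)=O`, which bears C3 and C8. You can write the whole step as `COC(=O)C[N+:6](=[CH2:4])[O-:2].CS(=O)(=O)[C:3](C)=[CH2:8]>>COC(=O)C[N:6]1[CH2:4][C@@:3](C)(S(C)(=O)=O)[CH2:8][O:2]1`. The step drawn here, read from left to right, is a 1,3-dipolar cycloaddition of a nitrone to an alkene.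

Which bonds have to form? C4-C3 forms and O2-C8 forms, and the product is a ring of five atoms. In the same step C4-N6 drops to a single bond and C3-C8 drops to a single bond.

What would you expect from the structures alone? The forecaster reasoned that the sulfonyl group draws electron density out of the double bond of partner B. It reasoned that the largest orbital coefficients lie on O2 and C8, so O2-C8 should form ahead of C4-C3. The forecaster expected C4-C3 to be long at the transition state because C3 becomes a quaternary centre, and it expected O2-C8 to be the more developed bond. The forecaster thought that building this quaternary centre should raise the barrier.

Now go to the transition state. It is exo, and its reacting atoms form a ring of five atoms. The optimised structure has C4-C3 at 2.16 Å and O2-C8 at 2.00 Å at the transition state. Start with C4-C3: the forecast of 2.40 Å for C4-C3 proved 0.24 Å too long. The forecast of 2.02 Å for O2-C8 proved 0.02 Å too long, which counts as a hit. At the end of the path you find a C4-C3 distance of 1.55 Å at the product end of the path and an O2-C8 distance of 1.42 Å.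

Bond orders are Wiberg bond orders in the IAO basis and charges are IAO charges, at B3LYP-D3(BJ)/def2-SVP. How far has each forming bond come? At the saddle point, the bond order of C4-C3 at the transition state, 0.41, and that of O2-C8, 0.44, are about the same. The two forming bonds have made 42% of their change in bond order on average at the transition state. The blind forecast that O2-C8 would be further along than C4-C3 at the transition state does not hold: O2-C8 and C4-C3 are about equally far along at the transition state. Along the path O2-C8 and C4-C3 change together, and the path has a single stage. Beside these two bonds stand a bond order of 1.36 for C4-N6 at the transition state, a bond order of 1.43 for C3-C8 and a bond order of 1.19 for N6-O2. Where between reactant and product does this lie? The saddle point is central.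

Next come the energies. Energies are given in electronic energy at ωB97M-V/def2-TZVP//B3LYP-D3(BJ)/def2-SVP in the gas phase and a barrier is counted from the separated molecules, unless something else is named. What does it cost to bend each partner into shape? The electronic distortion energy of partner B at B3LYP-D3(BJ)/def2-SVP in the gas phase, 12.9 kcal/mol, is smaller than that of partner A, 15.4 kcal/mol. Against that cost stands an electronic interaction energy of -28.7 kcal/mol between the two distorted partners at the transition state at B3LYP-D3(BJ)/def2-SVP in the gas phase.

So how high is the barrier? The calculation gives a barrier that comes to 8.0 kcal/mol in electronic energy above the separated molecules at ωB97M-V/def2-TZVP//B3LYP-D3(BJ)/def2-SVP in the gas phase. The blind forecast of 14.0 kcal/mol for the barrier in electronic energy above the separated molecules at ωB97M-V/def2-TZVP//B3LYP-D3(BJ)/def2-SVP in the gas phase proved 6.0 kcal/mol too high.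

And where does the step end? You arrive at a reaction energy of -39.9 kcal/mol in electronic energy between the separate, relaxed molecules of the two sides at ωB97M-V/def2-TZVP//B3LYP-D3(BJ)/def2-SVP in the gas phase.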